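Exam question: for the step `CC(=O)O[C:4](=[CH2:6])[CH-:5][N+:7](C)=[CH2:3]>>CC(=O)O[C:4]1=[CH:5][N:7](C)[CH2:3][CH2:6]1`, what does the barrier come to at each of several levels of theory, with all of them using the same optimised structures?

One bond has to be made, C3-C6, which joins the methylene end on N7 to the methylene end on C4, and the drawing breaks no bond outright. C4-C6 drops to a single bond, N7-C3 drops to a single bond, and C5-C4 rises to a double bond. The negative charge drawn on C5 and the positive charge drawn on N7 are gone in the product, a neutral ring of five atoms: N7, C3, C6, C4 and C5. The acetate group stays on C4 and the methyl group stays on N7. As drawn, from left to right, this step is a 1,5-electrocyclisation of a C-vinyl azomethine ylide.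

The saddle point and the minima on both sides were optimised at B3LYP-D3(BJ)/def2-SVP, and each other level is a single point on those structures. What does going to each of those levels do to the barrier? What barrier then stands at each one? And what energy separates the two ends of the step?

As to the convention, unless something else is named, an energy here is an electronic energy at B3LYP-D3(BJ)/def2-SVP in the gas phase, and a barrier is counted from the reactant at its lowest located minimum. The opening pair of levels differs in basis set alone: set against B3LYP-D3(BJ)/def2-SVP, M06-2X/6-311+G(d,p)//B3LYP-D3(BJ)/def2-SVP moves the barrier, counted from the reactant at its lowest located minimum, by 0.1 kcal/mol, which counts as about the same, both in electronic energy in the gas phase, and set against B3LYP-D3(BJ)/def2-SVP, M06-2X/6-31G(d)//B3LYP-D3(BJ)/def2-SVP moves the barrier, counted from the reactant at its lowest located minimum, by 0.9 kcal/mol, which counts as about the same, both in electronic energy in the gas phase. The remaining two levels carry other functionals. Set against B3LYP-D3(BJ)/def2-SVP, PBE0-D3(BJ)/def2-SVP//B3LYP-D3(BJ)/def2-SVP lowers the barrier, counted from the reactant at its lowest located minimum, by 1.3 kcal/mol, both in electronic energy in the gas phase. Set against B3LYP-D3(BJ)/def2-SVP, ωB97X-D/6-311+G(d,p)//B3LYP-D3(BJ)/def2-SVP lowers the barrier, counted from the reactant at its lowest located minimum, by 1.1 kcal/mol, both in electronic energy in the gas phase.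

Now the barriers themselves, in the same order of levels, headed by the level of the geometry and a single point that shares its functional. Keeping the structures of the saddle point and of the minima on both sides as B3LYP-D3(BJ)/def2-SVP gave them, the barrier in electronic energy above the reactant at its lowest located minimum in the gas phase is 10.7 kcal/mol at B3LYP-D3(BJ)/def2-SVP, 9.7 kcal/mol at B3LYP-D3(BJ)/6-31G(d), 10.8 kcal/mol at M06-2X/6-311+G(d,p), 9.8 kcal/mol at M06-2X/6-31G(d), 9.4 kcal/mol at PBE0-D3(BJ)/def2-SVP and 9.6 kcal/mol at ωB97X-D/6-311+G(d,p).

The two ends of the step remain. The calculation arrives at a reaction energy of -37.2 kcal/mol in electronic energy between the separate, relaxed molecules of the two sides at B3LYP-D3(BJ)/def2-SVP in the gas phase, and beside it stands a reaction energy of -39.4 kcal/mol in electronic energy between the separate, relaxed molecules of the two sides at B3LYP-D3(BJ)/6-31G(d)//B3LYP-D3(BJ)/def2-SVP in the gas phase. The next pair of levels brings a reaction energy of -40.8 kcal/mol in electronic energy between the separate, relaxed molecules of the two sides at M06-2X/6-311+G(d,p)//B3LYP-D3(BJ)/def2-SVP in the gas phase and a reaction energy of -44.5 kcal/mol in electronic energy between the separate, relaxed molecules of the two sides at M06-2X/6-31G(d)//B3LYP-D3(BJ)/def2-SVP in the gas phase. The closing pair brings a reaction energy of -43.5 kcal/mol in electronic energy between the separate, relaxed molecules of the two sides at PBE0-D3(BJ)/def2-SVP//B3LYP-D3(BJ)/def2-SVP in the gas phase and a reaction energy of -43.5 kcal/mol in electronic energy between the separate, relaxed molecules of the two sides at ωB97X-D/6-311+G(d,p)//B3LYP-D3(BJ)/def2-SVP in the gas phase.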